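Picture what the forecaster had on the desk: the drawn structures, the bonds that change, and nothing that a program had produced. You have the same to begin with. The reactant is `C/[C:5](N)=[C:9](/C)N[CH:4]=O`, an open chain in which C5 and C9 share a double bond, C5 carries an amino group and a methyl group, and C9 carries a methyl group and the nitrogen of a formamide unit. The product is `C[CH:5](N)[C:9]1(C)N[C:4]1=O`. What has to happen? The hydrogen H4 leaves the formyl carbon, so C4-H4 breaks. It ends on the other carbon of the alkene, so C5-H4 forms. And C9-C4 forms, which closes a ring of three atoms made of C9, the nitrogen and the carbonyl carbon C4. The reacting atoms H4, C4, C9 and C5 make a ring of four atoms at the transition state.

How did the forecaster get from there to numbers? The forecaster reasoned that the open chain draws stability from conjugation between the enamine and the amide, and that the product gives this up. It reasoned that the small ring with its carbonyl carbon would be costly to build. The forecaster judged the formyl carbon-hydrogen bond to be strong, and it thought that the hydrogen would have a demanding journey across the four reacting atoms. From this it expected a very demanding hydrogen shift. The forecaster argued that the product side should lie well above the reactant side, so the saddle point should look like the product. It therefore expected the breaking bond to hydrogen to be much stretched and the new bond to hydrogen to be fairly short already.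

Now to the calculation, and you need a convention to begin with: energies are given in electronic energy at M06-2X/def2-TZVP//B3LYP-D3(BJ)/def2-SVP in the gas phase, unless something else is named, and a barrier is counted from the minimum at the reactant end of the path. How high is the climb? The optimised path has an 89.2 kcal/mol barrier in electronic energy above the minimum at the reactant end of the path at M06-2X/def2-TZVP//B3LYP-D3(BJ)/def2-SVP in the gas phase. Set against that number, the blind forecast of 68.0 kcal/mol for the barrier in electronic energy above the minimum at the reactant end of the path at M06-2X/def2-TZVP//B3LYP-D3(BJ)/def2-SVP in the gas phase lies 21.2 kcal/mol under the calculated value.

Next, where does the hydrogen stand at the saddle point? Start with the bond it is making: the optimised structure has C5-H4 at 1.63 Å at the transition state. The forecast of 1.28 Å for C5-H4 is 0.35 Å shorter than the calculated value. Then the bond it is leaving, which starts as C4-H4 at 1.12 Å at the reactant end of the path. At the top of the path you find C4-H4 at 1.33 Å at the transition state. For this length, the forecast of 1.52 Å for C4-H4 is 0.19 Å longer than the calculated value.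

How far have the bonds come? One more convention: by bond order is meant the Wiberg bond order in the IAO basis, by charge the IAO charge, at B3LYP-D3(BJ)/def2-SVP. Counted that way, C9-C4 has made 82% of its change in bond order at the transition state, while C4-H4 has made 41% of its change in bond order and C5-H4 has made 32% of its change in bond order. In the calculation, on average the three forming and breaking bonds stand at 52% of their change in bond order. On the position of the saddle point along the path, the blind forecast that the transition state would be late does not hold: the transition state is central.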